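Question: for the rearrangement `C[N:6](C#N)[O:3][CH3:8]>>C[N+:6](C#N)([O-:3])[CH3:8]`, follow the migrating methyl group along the computed path and state where the transition state lies and how high the barrier is.

Answer. At the reactant end stands `C[N:6](C#N)[O:3][CH3:8]`. Its nitrogen N6 carries a methyl group, a cyano group and the oxygen O3, and O3 in turn carries the methyl carbon C8. N6 and O3 are directly bonded, and that link is drawn in the product as well. The product `C[N+:6](C#N)([O-:3])[CH3:8]` has C8 on N6. N6 then holds four substituents and a formal positive charge, and O3 keeps only its link to N6 and bears a formal negative charge. Two bonds change. C8-O3 breaks. C8-N6 forms. The methyl carbon thus moves from one atom to its direct neighbour, and no other atom changes its partners.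

Three things are open. Where do C8, N6 and O3 stand near each end of the stretch in which the bonds change, and what does the energy amount to there? Where on that stretch does the transition state lie? How high is the barrier?

Two conventions come before any value. On the energies, what follows is electronic energy at B3LYP-D3(BJ)/def2-SVP in the gas phase wherever nothing else is named, with each barrier counted from the minimum at the reactant end of the path. On the bonds, the bond orders are of Wiberg's kind, in the IAO basis.

The place to look near the start of the stretch is the methyl carbon, with its distance to the oxygen it is leaving and its distance to the nitrogen it is moving to. In the calculation, 4% into the stretch of the path in which the bonds change, the electronic energy at B3LYP-D3(BJ)/def2-SVP in the gas phase stands at 42.7 kcal/mol above the minimum at the reactant end of the path; C8-N6 is 2.03 Å long (bond order 0.03), C8-O3 is 1.68 Å long (0.88).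

The next thing to look for is the top of the profile and its position on the stretch. The search for the saddle point shows that the transition state lies at 67% of the stretch of the path in which the bonds change. As for its character, judged by how far the bond changes have come, the transition state is central. How far along the stretch is each of the two bonds when its change reaches the midpoint? For the bond to oxygen, C8-O3 is half changed at 55% of the stretch of the path in which the bonds change. For the bond to nitrogen, C8-N6 is half changed at 64% of that stretch. As for the shape of the profile, the path has a single stage.

Beyond the top, the same two distances at C8 are worth reading again, now close to the product end, where the methyl carbon is to be found beside N6. There, 91% into the stretch of the path in which the bonds change, the electronic energy at B3LYP-D3(BJ)/def2-SVP in the gas phase stands at 73.1 kcal/mol above the minimum at the reactant end of the path; C8-N6 is 1.72 Å long (bond order 0.75), C8-O3 is 2.01 Å long (0.11).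

What remains is the height of the top itself. The path's own profile yields an 80.1 kcal/mol barrier in electronic energy above the minimum at the reactant end of the path at B3LYP-D3(BJ)/def2-SVP in the gas phase. A single-point energy on the same geometries gives a 77.6 kcal/mol barrier in electronic energy above the minimum at the reactant end of the path at ωB97M-V/def2-TZVP//B3LYP-D3(BJ)/def2-SVP in the gas phase.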